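`CC(C)(C)C[C@:2]1([Br:1])[N:9]=[N:7]1`

All right, let us look at what is on the board. C2 carries a bromine, Br1, and a methylene group, and that methylene bears a tert-butyl group. C2 is also bonded to both nitrogens, N7 and N9, and those two are joined by a double bond, so we have a three-membered ring with the bromine and the alkyl chain both on its carbon. We write the whole step out: `CC(C)(C)C[C@:2]1([Br:1])[N:9]=[N:7]1>>CC(C)(C)C[C:2][Br:1].[N:9]#[N:7]`. The step drawn here, read from left to right, is a loss of dinitrogen from a diazirine to a carbene.

On the right-hand side C2 keeps the bromine and the methylene, and those are its only two neighbours. Two bonds break as drawn, C2-N9 and C2-N7. The two nitrogens leave as a molecule of their own, and the N9-N7 bond is drawn there as a triple bond.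

We locate the saddle point at B3LYP-D3(BJ)/def2-SVP, and the minima on both sides are optimised there as well. Every other level we bring in is a single point on those geometries. So we have some open questions to put on the board. How high does the saddle point stand over the diazirine? How far does that number differ from one level to the next, with the geometries left as they are? And what separates the two sides of the arrow at each level?

What follows is electronic energy at B3LYP-D3(BJ)/def2-SVP in the gas phase wherever nothing else is named, with each barrier counted from the reactant at its lowest located minimum.

We take the shifts one level at a time, staying with one functional through its two basis sets before we turn to the next. In electronic energy in the gas phase, the change from B3LYP-D3(BJ)/def2-SVP to M06-2X/6-31G(d)//B3LYP-D3(BJ)/def2-SVP raises the barrier, counted from the reactant at its lowest located minimum, by 5.8 kcal/mol. Now the second basis set with that functional: in electronic energy in the gas phase, the change from B3LYP-D3(BJ)/def2-SVP to M06-2X/def2-TZVP//B3LYP-D3(BJ)/def2-SVP raises the barrier, counted from the reactant at its lowest located minimum, by 2.2 kcal/mol. Then the remaining level on our list: in electronic energy in the gas phase, the change from B3LYP-D3(BJ)/def2-SVP to ωB97X-D/def2-TZVP//B3LYP-D3(BJ)/def2-SVP raises the barrier, counted from the reactant at its lowest located minimum, by 1.7 kcal/mol.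

With the shifts written down, we turn to the barriers themselves, in the same order of levels. On the geometries optimised at B3LYP-D3(BJ)/def2-SVP, the saddle point's and those of the minima on both sides, the barrier in electronic energy above the reactant at its lowest located minimum in the gas phase comes to 34.8 kcal/mol at B3LYP-D3(BJ)/def2-SVP, 40.6 kcal/mol at M06-2X/6-31G(d), 37.0 kcal/mol at M06-2X/def2-TZVP and 36.5 kcal/mol at ωB97X-D/def2-TZVP.

Now the right-hand side of the board, where the carbene and dinitrogen stand as separate molecules. We start from a reaction energy of 13.5 kcal/mol in electronic energy between the separate, relaxed molecules of the two sides at B3LYP-D3(BJ)/def2-SVP in the gas phase. Beside it we write a reaction energy of 17.1 kcal/mol in electronic energy between the separate, relaxed molecules of the two sides at M06-2X/6-31G(d)//B3LYP-D3(BJ)/def2-SVP in the gas phase. Then comes a reaction energy of 9.9 kcal/mol in electronic energy between the separate, relaxed molecules of the two sides at M06-2X/def2-TZVP//B3LYP-D3(BJ)/def2-SVP in the gas phase. The column closes with a reaction energy of 9.3 kcal/mol in electronic energy between the separate, relaxed molecules of the two sides at ωB97X-D/def2-TZVP//B3LYP-D3(BJ)/def2-SVP in the gas phase.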